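The forecaster could see a drawing of one small ring compound and the list of bonds that change, and it could see no number from the calculation. The step runs `CC[C:3]1=[CH:7][C@H:5]([SiH3:6])[CH:9]=[CH:8]1>>CC[C:3]1=[CH:8][C@@H:9]([SiH3:6])[CH:5]=[CH:7]1`. The step drawn here, read from left to right, is a [1,5]-sigmatropic shift of a silyl group around a cyclopentadiene ring.

Read it as you would read any scheme on a whiteboard. The drawn ring has five carbons. C5 carries the silyl group and a hydrogen, and it is the one ring carbon with no double bond. The ethyl group stands on C3. C7 joins C3 to C5, and C8 joins C3 to C9. Si6-C5 breaks and Si6-C9 forms. C5-C7 rises to a double bond and C8-C3 rises to a double bond, while C9-C8 drops to a single bond and C3-C7 drops to a single bond.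

From the drawing the forecaster reasoned that C3 stood equally removed from C5 and from C9. It concluded that reactant and product were mirror images of one another. The forecaster inferred that the transition state would have to be symmetric. Silicon would bridge C5 and C9 through two partial bonds of equal length. The position along the path should then be central, neither early nor late. The forecaster assumed that each partial bond would be stretched by the same amount beyond a normal silicon-carbon single bond. It guessed one length for both Si6-C5 and Si6-C9.

For the height of the climb, the forecaster thought that silicon would be a good migrating group because its bonds to carbon were long and polarisable. It reasoned that the silyl group could carry positive character easily, and it reasoned that the ring could spread the matching negative charge over all five carbons. The forecaster pictured only a small rocking motion on the way to the bridge. It guessed the barrier from those favourable electronics and that small movement.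

Now the molecule itself, beginning with the bond that has to go. In the calculation the silicon sits on C5, with Si6-C5 measuring 1.92 Å at the reactant end of the path. The transition state has Si6-C5 measuring 2.15 Å at the transition state. The forecast of 2.25 Å for Si6-C5 was 0.10 Å too long, which counts as a hit.

Next comes the bond on the arriving side. The optimised structure of the transition state has Si6-C9 measuring 2.15 Å. On this bond, the forecast of 2.25 Å for Si6-C9 was 0.10 Å too long, which counts as a hit. The product end closes the account with Si6-C9 measuring 1.92 Å at the product end of the path.

Distances are one way to follow the silicon, and bond orders are another. For those, the bond orders are of Wiberg's kind, in the IAO basis and the charges are IAO charges, at B3LYP-D3(BJ)/def2-SVP. The two bonds to silicon come to a bond order of 0.43 for Si6-C9 at the transition state and a bond order of 0.43 for Si6-C5. One pair of ring bonds shows a bond order of 1.34 for C5-C7 and a bond order of 1.34 for C9-C8. The other pair in the ring shows a bond order of 1.42 for C8-C3 and a bond order of 1.42 for C3-C7.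

How far has each silicon bond come? Si6-C9 has covered 51% of the way to its product bond order, and Si6-C5 has covered 49% of the way to its product bond order. On average the two forming and breaking bonds stand at 50% of their change in bond order, and the calculation has a synchronicity of 0.99 at the transition state. The blind forecast that the transition state would be central holds: this is a central transition state. Along the path the bonds change in one stage.

That leaves the energy, the thing a chemist planning a reaction asks about. Energies are given in free energy (low modes after Grimme, 1 atm) at ωB97X-D/def2-TZVP//B3LYP-D3(BJ)/def2-SVP in the gas phase, unless something else is named, and a barrier is counted from the reactant at its lowest located minimum. For the whole step the calculation gives a 0.1 kcal/mol reaction energy in free energy (low modes after Grimme, 1 atm) between the separate, relaxed molecules of the two sides at ωB97X-D/def2-TZVP//B3LYP-D3(BJ)/def2-SVP in the gas phase. The climb over the transition state comes out as a barrier of 14.4 kcal/mol in free energy (low modes after Grimme, 1 atm) above the reactant at its lowest located minimum at ωB97X-D/def2-TZVP//B3LYP-D3(BJ)/def2-SVP in the gas phase. The blind forecast of 16.0 kcal/mol for the barrier in free energy (low modes after Grimme, 1 atm) above the reactant at its lowest located minimum at ωB97X-D/def2-TZVP//B3LYP-D3(BJ)/def2-SVP in the gas phase was 1.6 kcal/mol too high, which counts as a hit.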